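`Fc1c(F)c(F)c([C:2]#[N+:6][S-:1])c(F)c1F.CC(C)(C)[C:4]#[CH:5]`

C2-C5 forms and S1-C4 forms: those are the two new bonds, and each joins an end of one molecule to an end of the other. No bond breaks outright, as drawn. C2-N6 and C5-C4 are both drawn as triple bonds in the starting molecules, and both go down in order, ending up as bonds of the new ring. The whole reaction, labels on: `Fc1c(F)c(F)c([C:2]#[N+:6][S-:1])c(F)c1F.CC(C)(C)[C:4]#[CH:5]>>CC(C)(C)[c:4]1[s:1][n:6][c:2](-c2c(F)c(F)c(F)c(F)c2F)[cH:5]1`.

Now the molecules, one at a time. The first is `Fc1c(F)c(F)c([C:2]#[N+:6][S-:1])c(F)c1F`, a nitrile sulfide. Its reacting chain has three atoms: C2, N6, S1. C2 is triple-bonded to N6, N6 carries the formal positive charge, and S1, bonded to N6, carries the formal negative charge. S1 is the open end of the chain and has no substituent. C2 bears a pentafluorophenyl group, a benzene ring with fluorine on each of the five positions left free.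

The second molecule is `[CH:5]#[C:4]C(C)(C)C`, a terminal alkyne. C4 is the substituted carbon and carries a tert-butyl group, whose central carbon holds three methyl groups. C5 is the terminal carbon and carries one hydrogen.

The product is `CC(C)(C)[c:4]1[cH:5][c:2](-c2c(F)c(F)c(F)c(F)c2F)[n:6][s:1]1`, an isothiazole. Its new ring has five atoms, and the drawing shows no formal charges any more. Sulfur and nitrogen stay bonded to each other in the ring. Now to place the groups. The pentafluorophenyl group stays on C2, which sits next to N6 and C5. The tert-butyl group stays on C4, which sits next to S1 and C5. C5 keeps its hydrogen and lies between the two substituted carbons.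

For this reaction's class there is a card, counted over 41 reactions that we computed ourselves; as drawn, each is a 1,3-dipolar cycloaddition of a nitrile sulfide to an alkyne, and each has a path that joins its two ends; all of them are computed here along the path that bonds the substituted carbon of the alkyne to the sulfur end of the dipole, and pair a nitrile sulfide with a terminal alkyne; the same holds of this reaction, which is not one of them. At ωB97M-V/def2-TZVP//B3LYP-D3(BJ)/def2-SVP in the gas phase, all energies are electronic; a barrier counts from the separated molecules. From 5.6 kcal/mol to 11.5 kcal/mol run the middle eight tenths of the card's barriers; their median, 8.4 kcal/mol, is what the card estimates for this reaction. As an estimate for a member left out, the median of the others has a mean absolute error of 1.9 kcal/mol; for 44% of the members it lies within two kcal/mol. This reaction's barrier from the calculation itself is 10.5 kcal/mol. That lies inside the span of the card's middle eight tenths. The estimate missed by 2.1 kcal/mol, too low; that is about as large as the card's mean error of 1.9 kcal/mol. At the saddle point, C2-C5 measures 2.16 Å to 2.36 Å in eight of ten of the card's reactions; the estimate, their median, is 2.24 Å, the calculated length 2.27 Å, 0.03 Å apart; S1-C4 measures 2.71 Å to 3.32 Å in eight of ten of the card's reactions; the estimate, their median, is 2.85 Å, the calculated length 2.93 Å, 0.08 Å apart. Of the two forming bonds, estimate and calculation have the same one as the longer: S1-C4. Judged by how far the bond changes have come, the transition state is early.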